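`C[N:7](C)[C:4]#[C:3]CC#N`

A: Start with the bonds. N7-C3 forms. C4-C3 is drawn triple in `C[N:7](C)[C:4]#[C:3]CC#N` and double in `C[N+:7]1(C)[C-:4]=[C:3]1CC#N`, so C4-C3 drops to a double bond. N7 keeps both methyl groups and its link to C4.

B: Then N7 carries a formal positive charge in the product, and C4 carries the formal negative charge. The product holds a ring of N7, C4 and C3. What about the saddle point?

A: There the reacting atoms form a ring of three atoms, the same N7, C4 and C3. The cyanomethyl group stays on C3 and takes no part in the drawn changes.

B: Where do the geometries come from?

A: The saddle point and the minima on both sides were optimised at B3LYP-D3(BJ)/def2-SVP. The other levels are single points on those structures.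

B: So the open questions are these. How high is the climb from the reactant minimum to that three-membered saddle point? How much does the number move when the level changes? And where does the charge-separated product lie relative to the reactant?

A: A convention before any energy: unless something else is named, an energy here is an electronic energy at B3LYP-D3(BJ)/def2-SVP in the gas phase, and a barrier is counted from the minimum at the reactant end of the path.

B: Good. The barriers, then, level by level.

A: By the calculation, the barrier in electronic energy above the minimum at the reactant end of the path in the gas phase, always with the saddle point and the minima on both sides as optimised at B3LYP-D3(BJ)/def2-SVP, comes to 68.8 kcal/mol at B3LYP-D3(BJ)/def2-SVP, 69.2 kcal/mol at M06-2X/def2-TZVP and 65.1 kcal/mol at ωB97M-V/def2-TZVP.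

B: And the other end of the path?

A: At the geometry's own level the calculation gives a reaction energy in electronic energy between the minima at the two ends of the path at B3LYP-D3(BJ)/def2-SVP in the gas phase that comes to 41.1 kcal/mol. Next the calculation gives a reaction energy in electronic energy between the minima at the two ends of the path at M06-2X/def2-TZVP//B3LYP-D3(BJ)/def2-SVP in the gas phase that comes to 39.4 kcal/mol. The third single point yields a reaction energy in electronic energy between the minima at the two ends of the path at ωB97M-V/def2-TZVP//B3LYP-D3(BJ)/def2-SVP in the gas phase that comes to 37.5 kcal/mol.

B: Now the shifts of the barrier against the geometry's own level, in the same order.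

A: By the calculation, set against B3LYP-D3(BJ)/def2-SVP, M06-2X/def2-TZVP//B3LYP-D3(BJ)/def2-SVP moves the barrier, counted from the minimum at the reactant end of the path, by 0.4 kcal/mol, which counts as about the same, both in electronic energy in the gas phase.

B: And the remaining level?

A: By the calculation, set against B3LYP-D3(BJ)/def2-SVP, ωB97M-V/def2-TZVP//B3LYP-D3(BJ)/def2-SVP lowers the barrier, counted from the minimum at the reactant end of the path, by 3.7 kcal/mol, both in electronic energy in the gas phase.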